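Start with the groups, read off `CNC(=O)[C@@H:7]([C:5]#[CH:9])[O:8][CH:6]=[CH2:2]>>CNC(=O)[CH:7]=[C:5]=[CH:9][CH2:2][CH:6]=[O:8]`. In the reactant, C7 bears one hydrogen, the carbonyl carbon of a methylamide group, the alkyne carbon C5 and the ether oxygen O8, and the drawing marks C7 as a stereocentre. The alkyne is terminal: C5 is bonded to C7, and C9 at the far end carries a hydrogen. O8 links C7 to a vinyl group, with C6 on the oxygen and C2 as the methylene end.

As drawn, from left to right, this step is a propargyl Claisen-type [3,3]-sigmatropic rearrangement to an allene.

Reactant and product are isomers. The reacting atoms run along one chain in the reactant: C2, C6, O8, C7, C5, C9. The two ends of that chain, C2 and C9, share no bond in the reactant. At the saddle point the reacting atoms form a ring of six atoms. The C2-C9 bond forms, a new carbon-carbon bond between the methylene end and the alkyne terminus. O8-C7 breaks, and this is the one bond lost outright. C6-O8 rises to a double bond. C2-C6 drops to a single bond. C7-C5 rises to a double bond, and the triple bond C5-C9 drops to a double bond.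

New in the product are an aldehyde group at C6 and an allene with C5 at its centre. C2 is now a methylene between C6 and C9. C7 now bears one hydrogen and the methylamide group, which takes no part in the bond changes. The product is drawn with no stereo mark.

Barriers from the reactant at its lowest located minimum, in electronic energy, in the gas phase, on geometries optimised at B3LYP-D3(BJ)/def2-SVP. Between B3LYP-D3(BJ)/def2-SVP and B3LYP-D3(BJ)/def2-TZVP this step's barrier moves by -0.9 kcal/mol: from 27.1 kcal/mol to 26.2 kcal/mol. Of its class 112 steps are computed alike: for them that move has a median of -1.1 kcal/mol, and eight of ten lie between -1.8 kcal/mol and +0.3 kcal/mol: this step lies inside that span. In eight of ten or more of these steps the class's median, added to the barrier at B3LYP-D3(BJ)/def2-SVP, gave the barrier at B3LYP-D3(BJ)/def2-TZVP to within 1.4 kcal/mol: on a next step of the class computed alike allow for that much. For this step too the sum came within the allowance: 26.0 kcal/mol, 0.2 kcal/mol from its barrier at B3LYP-D3(BJ)/def2-TZVP; with nothing added the two barriers lie 0.9 kcal/mol apart; this step is one of the 112 steps counted.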